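Bonds to track in `C[C:8]#[C:5]C.CC(C)(C)[S:6][OH:2]>>CC(C)(C)[S@:6](/[C:5](C)=[CH:8]/C)=[O:2]`: C8-H2 and C5-S6 are the new ones on the right, and O2-H2 is the one gone. The step drawn here, read from left to right, is a syn addition of a sulfenic acid to an alkyne over five centres, giving the vinyl sulfoxide.

Left side, one molecule at a time. `C[C:8]#[C:5]C` is the alkyne: C5 and C8 are joined by the triple bond, with a methyl group on each of them. `CC(C)(C)[S:6][OH:2]` is the sulfenic acid: S6 carries a carbon bearing three methyl groups and has a single bond to O2, and O2 carries H2. Right side: `C/[CH:8]=[C:5](\C)[S@:6](=[O:2])C(C)(C)C` is one molecule that holds the atoms of both reactants. H2 passes from O2 to C8, and S6 is now a substituent on C5. C8-C5, triple in the alkyne, is a double bond here. C5 bears a methyl group and S6; C8 bears a methyl group and the former H2. As drawn, H2 and S6 stand on one side of that double bond, the two methyl groups on the other. S6 is bonded to C5, O2 and the carbon with the three methyl groups. The sulfur-oxygen link, single in the acid, is drawn double, and the sulfur is drawn with a defined configuration.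

Each reaction energy is taken between the separate, relaxed molecules of the two sides; both levels are run on one set of geometries, from B3LYP-D3(BJ)/def2-SVP; the comparison is of electronic energies in the gas phase. For this step the calculation gives a reaction energy of -23.1 kcal/mol at B3LYP-D3(BJ)/def2-SVP and of -26.4 kcal/mol at ωB97M-V/def2-TZVP: a shift of -3.3 kcal/mol. Within the class, over 289 counted steps, the shift has a median of -4.4 kcal/mol, eight of ten from -5.1 kcal/mol to -2.8 kcal/mol; among those counted, this step lies inside that span. On a further step of the class, the estimate of the reaction energy at ωB97M-V/def2-TZVP is the value at B3LYP-D3(BJ)/def2-SVP less 4.4 kcal/mol, with a margin of 1.6 kcal/mol, as far as that span reaches from the median; such a margin covers the move from one level to the other and says nothing of the error left at the second. For this step the rule yields -23.1 kcal/mol less 4.4 kcal/mol, that is -27.5 kcal/mol; the calculation at ωB97M-V/def2-TZVP has -26.4 kcal/mol, 1.1 kcal/mol away, inside the margin.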